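A: Here is the step: `Clc1ccccc1[C:2](/[CH:10]=[CH:6]\[CH:1]=[CH2:8])=[CH:7]/[CH:11]=[CH2:5]>>Clc1ccccc1[C:2]1=[CH:10]/[CH:6]=[CH:1]\[CH2:8][CH2:5]/[CH:11]=[CH:7]\1`. The two atoms that must meet, C8 and C5, are bare methylene ends of a chain of eight carbons. The one substituent, a chlorophenyl group with its chlorine ortho, stands on C2, in the interior of that chain.

B: Which bonds have to change?

A: One bond forms, C8-C5. As drawn, C1-C6, C10-C2 and C7-C11 rise to double bonds, while C8-C1, C6-C10, C2-C7 and C11-C5 drop to single bonds. The product holds a ring of eight carbons, with the chlorophenyl group still on a ring carbon.

As drawn, from left to right, this step is an 8 pi electrocyclic ring closure of an octatetraene. The overall barrier would be counted from the lowest conformer of the tetraene; the reactant end of the computed path is a coiled form of the chain that lies above that conformer, so the barrier given here, counted from that end, is smaller and is not the overall barrier of the reaction.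

B: Then the open questions. How far apart are C8 and C5 at the saddle point, and how far has their bond come?

A: By bond order is meant the Wiberg bond order in the IAO basis, by charge the IAO charge, at B3LYP-D3(BJ)/def2-SVP. The optimised saddle point has C8-C5 at 2.33 Å at the transition state, and the finished ring has C8-C5 at 1.53 Å at the product end of the path. The new bond carries a bond order of 0.30 for C8-C5 at the transition state, and C8-C5 stands at 28% of its change in bond order. This is an early transition state.

B: And the bonds along the chain?

A: Those that end up double carry a bond order of 1.33 for C1-C6 at the transition state, a bond order of 1.30 for C10-C2 and a bond order of 1.34 for C7-C11. Of those that end up single, the terminal pair has a bond order of 1.55 for C8-C1 and a bond order of 1.55 for C11-C5, the inner pair a bond order of 1.51 for C6-C10 and a bond order of 1.46 for C2-C7.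

B: Does either end take on charge as the two meet?

A: At one end the calculation has -0.26 e on C8 at the reactant end of the path beside -0.24 e on C8 at the transition state. At the other end it has -0.26 e on C5 at the reactant end of the path beside -0.25 e on C5 at the transition state.

B: How high is the climb, and where does the step end?

A: Here the level is ωB97M-V/def2-TZVP//B3LYP-D3(BJ)/def2-SVP in the gas phase, energies are told in electronic energy and a barrier is measured from the minimum at the reactant end of the path, save where something else is named. The step has a barrier of 8.0 kcal/mol at ωB97M-V/def2-TZVP//B3LYP-D3(BJ)/def2-SVP in the gas phase, in electronic energy, above the minimum at the reactant end of the path. The path ends with a -24.9 kcal/mol reaction energy at ωB97M-V/def2-TZVP//B3LYP-D3(BJ)/def2-SVP in the gas phase, in electronic energy, between the minima at the two ends of the path.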